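In `C[Si](C)(C)C[C@H:2]1[C:5](C)=[CH:9][S:6]1`, the ring carbon C2 bears one hydrogen and a trimethylsilylmethyl group, the ring carbon C5 bears a methyl group, C9 bears one hydrogen, and S6 is bonded to both C2 and C9. These four atoms make a four-membered ring, with a double bond drawn between C5 and C9. The silicon atom stands outside the ring, one methylene group away from C2. In `C[Si](C)(C)C/[CH:2]=[C:5](\C)[CH:9]=[S:6]`, no ring remains: an open chain runs from the trimethylsilylmethyl group through C2, C5 and C9 and ends at S6, with the methyl group on C5 and one hydrogen each on C2 and C9 as before. Reading across the two drawings, S6-C2 breaks. C5-C2 rises to a double bond, S6-C9 rises to a double bond, and C9-C5 drops to a single bond. As drawn, from left to right, this step is a four-electron ring opening of a 2H-thiete.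

Three questions stand open. How high is the barrier to this change, what is the reaction energy, and how far do these two numbers differ from one level of theory to another? The saddle point and the minima on both sides were optimised at B3LYP-D3(BJ)/def2-SVP; each other level named below is a single point on those geometries. As a convention, the level is B3LYP-D3(BJ)/def2-SVP in the gas phase, the energies are given in electronic energy and a barrier is counted from the reactant at its lowest located minimum, unless something else is named. Passing the saddle point takes a 15.9 kcal/mol barrier in electronic energy above the reactant at its lowest located minimum at B3LYP-D3(BJ)/def2-SVP in the gas phase. Reactant and product are separated by a reaction energy of -11.7 kcal/mol in electronic energy between the reactant and the product, each at its lowest located minimum at B3LYP-D3(BJ)/def2-SVP in the gas phase.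

What does each other level give on these structures? The single points begin with B3LYP/6-31G(d), which keeps the name of the functional and takes another basis set. The ring opening has a 14.9 kcal/mol barrier in electronic energy above the reactant at its lowest located minimum at B3LYP/6-31G(d)//B3LYP-D3(BJ)/def2-SVP in the gas phase. With B3LYP-D3(BJ)/def2-SVP as the reference, B3LYP/6-31G(d)//B3LYP-D3(BJ)/def2-SVP moves the barrier, counted from the reactant at its lowest located minimum, by no more than 1.0 kcal/mol, in electronic energy in the gas phase: the two values count as about the same. The overall step comes to a reaction energy of -15.1 kcal/mol in electronic energy between the reactant and the product, each at its lowest located minimum at B3LYP/6-31G(d)//B3LYP-D3(BJ)/def2-SVP in the gas phase.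

Next comes another functional on the basis set of the geometry's level, PBE0-D3(BJ)/def2-SVP. The calculation assigns the ring opening a 19.1 kcal/mol barrier in electronic energy above the reactant at its lowest located minimum at PBE0-D3(BJ)/def2-SVP//B3LYP-D3(BJ)/def2-SVP in the gas phase. With B3LYP-D3(BJ)/def2-SVP as the reference, PBE0-D3(BJ)/def2-SVP//B3LYP-D3(BJ)/def2-SVP gives a barrier, counted from the reactant at its lowest located minimum, that is 3.2 kcal/mol higher, in electronic energy in the gas phase. For the overall step, this single point yields a reaction energy of -7.1 kcal/mol in electronic energy between the reactant and the product, each at its lowest located minimum at PBE0-D3(BJ)/def2-SVP//B3LYP-D3(BJ)/def2-SVP in the gas phase.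

The series closes on the same saddle point, which carries a 21.4 kcal/mol barrier in electronic energy above the reactant at its lowest located minimum at ωB97M-V/def2-TZVP//B3LYP-D3(BJ)/def2-SVP in the gas phase. Reactant and product stand at a reaction energy of -6.9 kcal/mol in electronic energy between the reactant and the product, each at its lowest located minimum at ωB97M-V/def2-TZVP//B3LYP-D3(BJ)/def2-SVP in the gas phase. Set against the starting level, with B3LYP-D3(BJ)/def2-SVP as the reference, ωB97M-V/def2-TZVP//B3LYP-D3(BJ)/def2-SVP gives a barrier, counted from the reactant at its lowest located minimum, that is 5.5 kcal/mol higher, in electronic energy in the gas phase.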